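The bonds to make in `CC1(C)CC(=O)[N-:6]/[N+:5]1=[CH:8]/C.C[CH:4]=[O:1]>>CC1(C)CC(=O)[N:6]2[N:5]1[C@H:8](C)[C@@H:4](C)[O:1]2` are C8-C4 and N6-O1. No bond is drawn as breaking outright, yet C8-N5 drops to a single bond and C4-O1 drops to a single bond. On the left sits a five-membered ring holding two bonded nitrogens, a carbonyl group, a methylene and a carbon with two methyl groups. N5 carries the plus charge and the double bond to C8, and C8 bears a methyl group. Its neighbour N6 carries the minus charge and is bonded to the carbonyl carbon of the ring. The other partner is an aldehyde with a single methyl group, with C4 as its carbonyl carbon and O1 as its oxygen. On the right, the product has a second five-membered ring, and it shares the nitrogen-nitrogen bond with the old ring.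

The step drawn here, read from left to right, is a 1,3-dipolar cycloaddition of an azomethine imine to a carbonyl group. This way round is one of two ways in which these two partners could add; calculation alone does not settle which way such partners take in an experiment.

The transition state on this path has the exo shape. A chemist planning this step has three questions. How high is the climb from the two separate molecules? How far does that figure move when the energy method changes on the very same structures? And where does the path end?

The setting, unless another is named: electronic energy, ωB97M-V/def2-TZVP//B3LYP-D3(BJ)/def2-SVP, the gas phase, with a barrier measured from the separated molecules. For the climb, the calculation arrives at a barrier that comes to 20.2 kcal/mol in electronic energy above the separated molecules at ωB97M-V/def2-TZVP//B3LYP-D3(BJ)/def2-SVP in the gas phase. Now keep the structures and swap the method, and one set of structures, the saddle point and the minima on both sides as optimised at B3LYP-D3(BJ)/def2-SVP, gives a barrier in electronic energy above the separated molecules in the gas phase of 15.9 kcal/mol at B3LYP-D3(BJ)/def2-SVP, 22.5 kcal/mol at B3LYP/6-31G(d), 21.1 kcal/mol at M06-2X/6-311+G(d,p), 18.1 kcal/mol at PBE0-D3(BJ)/def2-TZVP and 20.2 kcal/mol at ωB97M-V/def2-TZVP.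

How far do three of these methods sit from the one that made the structures? With B3LYP-D3(BJ)/def2-SVP as the reference, B3LYP/6-31G(d)//B3LYP-D3(BJ)/def2-SVP gives a barrier, counted from the separated molecules, that is 6.6 kcal/mol higher, in electronic energy in the gas phase. Next, with B3LYP-D3(BJ)/def2-SVP as the reference, M06-2X/6-311+G(d,p)//B3LYP-D3(BJ)/def2-SVP gives a barrier, counted from the separated molecules, that is 5.2 kcal/mol higher, in electronic energy in the gas phase. Last, with B3LYP-D3(BJ)/def2-SVP as the reference, PBE0-D3(BJ)/def2-TZVP//B3LYP-D3(BJ)/def2-SVP gives a barrier, counted from the separated molecules, that is 2.2 kcal/mol higher, in electronic energy in the gas phase.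

That leaves the far end of the path, with the new ring shut. The path ends with a reaction energy of 24.8 kcal/mol in electronic energy between the minima at the two ends of the path at B3LYP-D3(BJ)/def2-SVP in the gas phase. The step closes on a reaction energy of 18.4 kcal/mol in electronic energy between the minima at the two ends of the path at ωB97M-V/def2-TZVP//B3LYP-D3(BJ)/def2-SVP in the gas phase.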